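Every atom keeps its neighbours on both sides of the step: no bond forms or breaks, and the start and the end are drawn alike. Hold on to that first when you ask what happens in these two amides. The step, each time, is a turn around the bond from carbon to nitrogen in an N-aryl amide. The first drawing is `C1SCc2c1n[n:4](-c1cccc(c1)C)[c:2]2[NH:8][C:3](=[O:6])[c:1]1ccc(C(C)(C)C)c[cH:7]1`, compound P, and the second is `c1ccc(C)c([C@@H]([C:13](=[O:11])[NH:9][c:10]2ccccc2C)N(c2cccc(F)c2)C(Cc2sccc2)=O)c1`, compound Q. The source of energies and structures is a neural network potential named OrbMol v2. Begin at the moving part, where the two drawings share a pattern. In each, the axis joins a carbonyl carbon to a nitrogen, and that nitrogen carries one hydrogen and one ring carbon. The differences begin one bond out. In compound P the carbonyl carbon C3 holds C1 of a benzene ring with a tert-butyl group at the opposite corner, and the nitrogen N8 sits on C2, a carbon of a pyrazole ring fused to a sulfur-containing ring. Beside C2, the ring nitrogen N4 carries a methylphenyl group. In compound Q the carbonyl carbon C13 holds a saturated carbon bearing one hydrogen, a methylphenyl group and a second amide nitrogen, and the nitrogen N9 sits on C10 of a benzene ring with a methyl group at the neighbouring corner.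

Follow compound P first. The side of O6 of compound P is held by C2 in the first minimum and by H8 in the second minimum. At the saddle point C2 and H8 of compound P straddle the carbonyl plane and lean toward O6. Now read the angles around the bond. The dihedral angle O6-C3-N8-H8 of compound P moves from about 175° through 70° in the transition state to about 5°, and the torsion angle O6-C3-N8-C2 of compound P is about -5° in the first minimum, -58° at the saddle and about -165° in the second minimum. Then come the bond lengths. C3-N8 of compound P moves from 1.37 Å through 1.46 Å at the saddle to 1.38 Å. In the first minimum C3-O6 of compound P is 1.21 Å, at the transition state 1.20 Å, in the second minimum 1.21 Å. Turn next to the three bonds at the nitrogen. In the first minimum the angle sum at N8 of compound P is 360°, at the saddle point about 335°, in the second minimum 359°. Look outward now, one bond from each end. A turn about C2-N8 of compound P comes with the motion, and the departure from flat about C2-N8 of compound P moves from about 25° through about 30° at the saddle to about 40°. A turn about C3-C1 of compound P comes with the motion, and the departure from flat about C3-C1 of compound P moves from about 25° through about 5° at the saddle to about 40°.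

Read compound Q in the same order. The side of O11 of compound Q is held by H9 in the first minimum and by C10 in the second minimum. In the first minimum C13-N9 of compound Q is 1.36 Å, at the transition state 1.43 Å, in the second minimum 1.36 Å. A turn about C10-N9 of compound Q comes with the motion. A single way over the top was found in each molecule, and more may exist. With the shapes in hand, the energies can come in.

Gas-phase electronic energy is meant, counted from the starting form. The two climbs come out as a saddle point 13.2 kcal/mol above the start for compound P and a barrier of 18.5 kcal/mol for compound Q. A single starting conformer stands behind each barrier. The end of compound P lies at 0.4 kcal/mol against the start, which counts as level, and the end of compound Q lies at 0.2 kcal/mol against the start, which counts as level. From compound P to compound Q the barrier goes up by 5.3 kcal/mol. Keep the drawings beside that figure and look past the axis, to the fused sulfur ring and the tert-butyl group of compound P, and to the thiophene ring and the fluorophenyl group of compound Q. These molecules differ in more than the groups beside the axis. All the figures above share one origin. OrbMol v2 was fitted to ωB97M-V/def2-TZVPD.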